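`CC[C:2](C)=[N+:6]=[N-:3].c1cc([C:7]#[CH:5])ccn1`

The ring in which the bonds change has five atoms at the saddle point, C2, N6, N3, C7 and C5, and the labels of the reaction name them: `CC[C:2](C)=[N+:6]=[N-:3].c1cc([C:7]#[CH:5])ccn1>>CC[C@:2]1(C)[N:6]=[N:3][C:7](c2ccncc2)=[CH:5]1`.

As drawn, from left to right, this step is a 1,3-dipolar cycloaddition of a diazo compound to an alkyne.

What do the two molecules bring to that ring? C2 carries an ethyl group and a methyl group and is the carbon end of the diazo unit, with N6 in the middle and N3 at the outer end. The unit is drawn with a positive charge on N6 and a negative charge on N3. C7 carries the pyridine ring, and C5 is the terminal alkyne carbon with its hydrogen.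

Which end of the alkyne meets which end of the diazo unit? The labels settle that as drawn: the terminal carbon C5 bonds to C2, and C7 bonds to N3. Two bonds form, C2-C5 and N3-C7. C2-N6 drops to a single bond, and C5-C7 is drawn triple on one side and double on the other. In the product, C2 holds the ethyl group, the methyl group, N6 and C5.

How high is the saddle point above the two molecules, and what is the energy of the whole step? The saddle point and the minima on both sides were optimised at B3LYP-D3(BJ)/def2-SVP. The setting, unless another is named: electronic energy, B3LYP-D3(BJ)/def2-SVP, the gas phase, with a barrier measured from the separated molecules. In the calculation, the two molecules face a barrier that comes to 5.9 kcal/mol in electronic energy above the separated molecules at B3LYP-D3(BJ)/def2-SVP in the gas phase. The whole step comes out with a -58.3 kcal/mol reaction energy in electronic energy between the separate, relaxed molecules of the two sides at B3LYP-D3(BJ)/def2-SVP in the gas phase.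

Every other level here is a single point on these optimised structures. What does B3LYP-D3(BJ)/def2-TZVP give, with the basis set changed? This single point yields a barrier that comes to 8.0 kcal/mol in electronic energy above the separated molecules at B3LYP-D3(BJ)/def2-TZVP//B3LYP-D3(BJ)/def2-SVP in the gas phase. For the whole step it yields a -52.8 kcal/mol reaction energy in electronic energy between the separate, relaxed molecules of the two sides at B3LYP-D3(BJ)/def2-TZVP//B3LYP-D3(BJ)/def2-SVP in the gas phase. In electronic energy in the gas phase, the change from B3LYP-D3(BJ)/def2-SVP to B3LYP-D3(BJ)/def2-TZVP//B3LYP-D3(BJ)/def2-SVP raises the barrier, counted from the separated molecules, by 2.1 kcal/mol.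

And ωB97X-D/def2-SVP, with the basis set of the optimisation and another functional? Its single point comes to a barrier that comes to 9.0 kcal/mol in electronic energy above the separated molecules at ωB97X-D/def2-SVP//B3LYP-D3(BJ)/def2-SVP in the gas phase. The whole step stands at a -64.6 kcal/mol reaction energy in electronic energy between the separate, relaxed molecules of the two sides at ωB97X-D/def2-SVP//B3LYP-D3(BJ)/def2-SVP in the gas phase. In electronic energy in the gas phase, the change from B3LYP-D3(BJ)/def2-SVP to ωB97X-D/def2-SVP//B3LYP-D3(BJ)/def2-SVP raises the barrier, counted from the separated molecules, by 3.1 kcal/mol. Outside that comparison, ωB97M-V/def2-TZVP, which benchmarks usually find more accurate, gives this step a reaction energy of -61.6 kcal/mol on the same geometries.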